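Read as drawn, `c1ccc([C:8]#[N+:5][S-:3])cc1` has a phenyl group on C8, next to N5, and S3 at the other end of the chain bears no substituent. The formal charges stand on N5, positive, and on S3, negative. In `OC[C:1]#[CH:4]`, C1 carries the hydroxymethyl group and C4 carries a hydrogen. Two ends of one molecule meet the two ends of a triple bond, and two pairings can be drawn. One of them, `c1ccc([C:8]#[N+:5][S-:3])cc1.OC[C:1]#[CH:4]>>OC[c:1]1[c:8](-c2ccccc2)[n:5][s:3][cH:4]1`, is the substituted carbon at carbon path: its new bonds are C8-C1 and S3-C4, and its product is `OCc1csnc1-c1ccccc1`. The other, `c1ccc([C:8]#[N+:5][S-:3])cc1.OC[C:1]#[CH:4]>>OC[c:1]1[s:3][n:5][c:8](-c2ccccc2)[cH:4]1`, is the substituted carbon at sulfur path: its new bonds are C8-C4 and S3-C1, and its product is `OC[c:1]1[cH:4][c:8](-c2ccccc2)[n:5][s:3]1`. Both products hold a five-membered ring of sulfur, nitrogen and three carbons. In the product of the substituted carbon at carbon path, the hydroxymethyl and phenyl groups stand on adjacent ring carbons. In the product of the substituted carbon at sulfur path, the unsubstituted ring carbon C4 stands between them.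

What should these differences mean for the two barriers? The forecaster reasoned that bringing C1 to C8 would force the hydroxymethyl group and the phenyl ring into proximity. It reasoned that pairing C1 with S3 would keep the two groups apart. The forecaster judged that S3 would be the softer and more nucleophilic end, and that C8 would be the more electrophilic one. The forecaster argued that C4 would have the more nucleophilic character of the two alkyne carbons and would pair best with C8. The forecaster expected that the substituted carbon at sulfur path would have the lower barrier. The forecaster thought that the small and weakly polarizing hydroxymethyl group would limit the size of that preference.

From here on, the level is ωB97M-V/def2-TZVP//B3LYP-D3(BJ)/def2-SVP in the gas phase, the energies are given in electronic energy and a barrier is counted from the separated molecules, unless something else is named. The blind forecast that the substituted carbon at sulfur path would have the lower barrier holds: the barrier in electronic energy above the separated molecules at ωB97M-V/def2-TZVP//B3LYP-D3(BJ)/def2-SVP in the gas phase on the substituted carbon at sulfur path, 9.4 kcal/mol, is lower than that on the substituted carbon at carbon path, 10.7 kcal/mol. On the size of the gap, the blind forecast of 2.0 kcal/mol for the gap by which the substituted carbon at sulfur path would lie below the other, both barriers taken in electronic energy above the separated molecules at ωB97M-V/def2-TZVP//B3LYP-D3(BJ)/def2-SVP in the gas phase, came out 0.7 kcal/mol too large, which counts as a hit.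

Each path can now be followed to its transition state. The bond orders are of Wiberg's kind, in the IAO basis and the charges are IAO charges, at B3LYP-D3(BJ)/def2-SVP. One saddle point has lengths of 2.33 Å for C8-C1 and 2.65 Å for S3-C4 at the transition state of the substituted carbon at carbon path. S3-C4 and C8-C1 are about equally far along at the transition state of the substituted carbon at carbon path. Its counterpart has lengths of 2.26 Å for C8-C4 and 2.79 Å for S3-C1 at the transition state of the substituted carbon at sulfur path. The transition state is early in both paths.

Both paths end in the products drawn above, and their energies can be set side by side. The reaction energy in electronic energy between the separate, relaxed molecules of the two sides at ωB97M-V/def2-TZVP//B3LYP-D3(BJ)/def2-SVP in the gas phase on the substituted carbon at carbon path, -86.9 kcal/mol, and that on the substituted carbon at sulfur path, -86.9 kcal/mol, are about the same. Back at the saddle points, the comparison of the two barriers comes down to one figure. The barrier in electronic energy above the separated molecules at ωB97M-V/def2-TZVP//B3LYP-D3(BJ)/def2-SVP in the gas phase of the substituted carbon at sulfur path lies 1.3 kcal/mol below that of the substituted carbon at carbon path. The substituted carbon at sulfur path is favoured over the substituted carbon at carbon path, of the paths computed.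

What sets the two saddle points apart can be asked atom by atom, beginning with the carbon that bears the phenyl group. The charge on C8 at the transition state of the substituted carbon at carbon path, 0.11 e, and that at the transition state of the substituted carbon at sulfur path, 0.12 e, are about the same. At the sulfur end, the charge on S3 at the transition state of the substituted carbon at carbon path, 0.05 e, is more positive than that at the transition state of the substituted carbon at sulfur path, 0.02 e. The alkyne carbons come next. On the one path they carry -0.10 e on C1 at the transition state of the substituted carbon at carbon path and -0.22 e on C4. On the other they carry -0.26 e on C4 at the transition state of the substituted carbon at sulfur path and -0.03 e on C1. For the same pair of paths, the barrier in electronic energy above the separated molecules at B3LYP-D3(BJ)/def2-SVP in the gas phase on the substituted carbon at sulfur path, 5.3 kcal/mol, is lower than that on the substituted carbon at carbon path, 7.2 kcal/mol.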